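`Br[C:7]([CH:3]=[CH2:4])=[CH2:2].O=C1C=CC(=O)[CH:5]=[C:6]1Cl`

Notes to self on what "the barrier" means for this cycloaddition. The ring in which the bonds change has six atoms: C4, C3, C7 and C2 from the diene `[CH2:4]=[CH:3][C:7](=[CH2:2])Br`, and C5 and C6 from the quinone `O=C1C=CC(=O)[C:6](Cl)=[CH:5]1`. C7 carries the bromine, C6 carries the chlorine. Two bonds form, C4-C5 and C2-C6. C3-C7 rises to a double bond. C4-C3 drops to a single bond, C7-C2 drops to a single bond, and C5-C6 drops to a single bond. The product is `O=C1C=CC(=O)[C@@]2(Cl)CC(Br)=CC[C@@H]12`, and the transition state is the endo one.

There is one saddle point, yet several numbers can be quoted for it. How high is the barrier in each kind of energy? And from which starting point is it counted?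

Convention for everything below: barriers are counted from the separated molecules; unless something else is named they are given in electronic energy, in the gas phase, at ωB97M-V/def2-TZVP//B3LYP-D3(BJ)/def2-SVP. In that convention the calculation gives a barrier in electronic energy above the separated molecules at ωB97M-V/def2-TZVP//B3LYP-D3(BJ)/def2-SVP in the gas phase that comes to 14.6 kcal/mol.

Now the kind of energy, one rung at a time. With the vibrational ground level included, the same saddle point has a barrier in electronic energy with zero-point energy above the separated molecules at ωB97M-V/def2-TZVP//B3LYP-D3(BJ)/def2-SVP in the gas phase that comes to 16.0 kcal/mol. The next rung is a barrier in enthalpy above the separated molecules at ωB97M-V/def2-TZVP//B3LYP-D3(BJ)/def2-SVP in the gas phase that comes to 15.4 kcal/mol. Then the free energy, where I get a barrier in free energy (harmonic, 1 atm) above the separated molecules at ωB97M-V/def2-TZVP//B3LYP-D3(BJ)/def2-SVP in the gas phase that comes to 30.0 kcal/mol. Treating the soft vibrations differently leads to a barrier in free energy (low modes after Grimme, 1 atm) above the separated molecules at ωB97M-V/def2-TZVP//B3LYP-D3(BJ)/def2-SVP in the gas phase that comes to 30.6 kcal/mol.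

The standard state of a free energy for dissolved species is a fixed reference concentration for every species, in place of the fixed reference pressure used for a gas. Switching the reference leaves the harmonic value as a barrier in free energy (harmonic, 1 M) above the separated molecules at ωB97M-V/def2-TZVP//B3LYP-D3(BJ)/def2-SVP in the gas phase that comes to 28.1 kcal/mol. With both changes applied the computed value is a barrier in free energy (low modes after Grimme, 1 M) above the separated molecules at ωB97M-V/def2-TZVP//B3LYP-D3(BJ)/def2-SVP in the gas phase that comes to 28.7 kcal/mol.

Now the starting point of the count. The two molecules form a complex on the way to the saddle point, and that complex is a zero of its own. Counted from it, the step shows a barrier in electronic energy above the complex of the two partners at ωB97M-V/def2-TZVP//B3LYP-D3(BJ)/def2-SVP in the gas phase that comes to 18.8 kcal/mol. The free-energy counterpart is a barrier in free energy (harmonic, 1 atm) above the complex of the two partners at ωB97M-V/def2-TZVP//B3LYP-D3(BJ)/def2-SVP in the gas phase that comes to 22.8 kcal/mol. How far apart do the two zeros lie at the level of the geometry? There, counted from the complex of the two partners the barrier in electronic energy at B3LYP-D3(BJ)/def2-SVP in the gas phase is 6.8 kcal/mol higher than counted from the separated molecules. One caution: in a basis of this size each partner borrows the other's basis functions once the two are close, which lowers the complex and the transition state by a few kcal/mol against the separated molecules (basis-set superposition).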